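The bonds at issue in `C[N:5](C)C.[CH3:4][F:6]>>C[N+:5](C)(C)[CH3:4].[F-:6]` are N5-C4, which forms, and C4-F6, which breaks. The step drawn here, read from left to right, is a Menshutkin reaction (an amine with an alkyl halide). On the left stand two neutral molecules: a nitrogen, N5, carrying three methyl groups, and a methyl carbon, C4, carrying fluorine. On the right, N5 carries four methyl groups and a formal positive charge, and the fluorine stands alone as a fluoride ion with a formal negative charge. So a neutral pair turns into a pair of ions.

Someone planning this step wants one number for the barrier. Yet one saddle point can be quoted as several numbers, all correct. What kind of energy is being quoted? From what zero is it counted? How far does the number move when either of those changes?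

Energies are given in electronic energy at ωB97M-V/def2-TZVP//B3LYP-D3(BJ)/ma-def2-SVP (with p functions on hydrogen) in a conductor-like polarizable continuum model of acetonitrile, unless something else is named, and a barrier is counted from the separated molecules; the geometries were optimised in that medium too. Start with the plain count: the calculation puts this step at a 19.6 kcal/mol barrier in electronic energy above the separated molecules at ωB97M-V/def2-TZVP//B3LYP-D3(BJ)/ma-def2-SVP (with p functions on hydrogen) in a conductor-like polarizable continuum model of acetonitrile. With zero-point energy in the count, this saddle point stands at a 21.0 kcal/mol barrier in electronic energy with zero-point energy above the separated molecules at ωB97M-V/def2-TZVP//B3LYP-D3(BJ)/ma-def2-SVP (with p functions on hydrogen) in a conductor-like polarizable continuum model of acetonitrile. Enthalpy is the next kind, and there the step shows a 20.6 kcal/mol barrier in enthalpy above the separated molecules at ωB97M-V/def2-TZVP//B3LYP-D3(BJ)/ma-def2-SVP (with p functions on hydrogen) in a conductor-like polarizable continuum model of acetonitrile. Free energy comes next, with a 31.4 kcal/mol barrier in free energy (harmonic, 1 atm) above the separated molecules at ωB97M-V/def2-TZVP//B3LYP-D3(BJ)/ma-def2-SVP (with p functions on hydrogen) in a conductor-like polarizable continuum model of acetonitrile. With the low modes treated another way, the step has a 31.5 kcal/mol barrier in free energy (low modes after Grimme, 1 atm) above the separated molecules at ωB97M-V/def2-TZVP//B3LYP-D3(BJ)/ma-def2-SVP (with p functions on hydrogen) in a conductor-like polarizable continuum model of acetonitrile.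

The standard state of a free energy for a dissolved species is the reference condition, a stated pressure or concentration, at which each molecule is taken to be present. On the second such footing, the harmonic treatment comes to a 29.5 kcal/mol barrier in free energy (harmonic, 1 M) above the separated molecules at ωB97M-V/def2-TZVP//B3LYP-D3(BJ)/ma-def2-SVP (with p functions on hydrogen) in a conductor-like polarizable continuum model of acetonitrile. The treatment of the low modes comes to a 29.6 kcal/mol barrier in free energy (low modes after Grimme, 1 M) above the separated molecules at ωB97M-V/def2-TZVP//B3LYP-D3(BJ)/ma-def2-SVP (with p functions on hydrogen) in a conductor-like polarizable continuum model of acetonitrile.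

All of that starts from the two molecules apart. The two partners can also form a complex, and that complex is a second place to start. The second zero gives a 21.3 kcal/mol barrier in electronic energy above the complex of the two partners at ωB97M-V/def2-TZVP//B3LYP-D3(BJ)/ma-def2-SVP (with p functions on hydrogen) in a conductor-like polarizable continuum model of acetonitrile. Taken as a harmonic free energy, the count from there gives a 25.8 kcal/mol barrier in free energy (harmonic, 1 atm) above the complex of the two partners at ωB97M-V/def2-TZVP//B3LYP-D3(BJ)/ma-def2-SVP (with p functions on hydrogen) in a conductor-like polarizable continuum model of acetonitrile. The low-mode treatment gives a 24.5 kcal/mol barrier in free energy (low modes after Grimme, 1 atm) above the complex of the two partners at ωB97M-V/def2-TZVP//B3LYP-D3(BJ)/ma-def2-SVP (with p functions on hydrogen) in a conductor-like polarizable continuum model of acetonitrile.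

How far apart do the two zeros lie? Counted from the complex of the two partners the barrier in electronic energy at B3LYP-D3(BJ)/ma-def2-SVP (with p functions on hydrogen) in a conductor-like polarizable continuum model of acetonitrile is 1.9 kcal/mol higher than counted from the separated molecules. Keep basis-set superposition in mind: with a double-zeta basis, partners that sit close use each other's basis functions, so the complex and the saddle point both come out a few kcal/mol too low relative to the separated molecules.

Where does the step lead, from the minimum at one end of the path to the minimum at the other? The step has a -8.8 kcal/mol reaction energy in electronic energy between the minima at the two ends of the path at ωB97M-V/def2-TZVP//B3LYP-D3(BJ)/ma-def2-SVP (with p functions on hydrogen) in a conductor-like polarizable continuum model of acetonitrile. It also has a -13.9 kcal/mol reaction energy in electronic energy between the minima at the two ends of the path at B3LYP-D3(BJ)/ma-def2-SVP (with p functions on hydrogen) in a conductor-like polarizable continuum model of acetonitrile.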